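The forecaster could see the two drawn structures, the list of bonds that change, and the method and medium that would be used; no length, bond order or energy from the calculation was available to it. The reactant is `[H]/N=[C:6](/[CH:2]=[N:7]/C)[N:4](C)N` and the product is `C[N:7]([CH:2]=[C:6]=N)[N:4](C)N`. Read off these drawings, the hydrazinyl nitrogen N4, which bears a methyl group and an amino group, is attached to the amidine carbon C6 in the reactant and to the former imine nitrogen N7 in the product. N4-C6 breaks and N4-N7 forms. C2 links C6 to N7, so the reacting atoms N4, C6, C2 and N7 close a ring of four atoms at the transition state.

From this the forecaster reasoned that a migrating atom in so small a ring could not keep good overlap with both termini at once, and it expected the shift to be costly on that ground. It thought that the lone pair on N4 might attack N7 while the bond to C6 lengthened, which should bring the cost down somewhat. Against this the forecaster argued that the lone pair on N7 would repel the incoming nitrogen, and that a weak nitrogen-nitrogen bond would be bought at the price of a conjugated amidine bond. The forecaster judged the product to be the less stable end of the path, which should push the transition state toward the product side, but it expected the lone-pair assistance to hold that shift back. Its committed guess was a central transition state. The ring was expected to be fairly symmetric, with the breaking bond guessed somewhat longer than the forming one.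

The geometry is the place to begin. For the forming bond, the optimised saddle point has N4-N7 at 1.82 Å at the transition state, to be set beside N4-N7 at 1.40 Å at the product end of the path. The blind forecast of 1.92 Å for N4-N7 at the transition state is 0.10 Å longer than the calculated value and counts as a hit. The breaking bond starts with N4-C6 at 1.39 Å at the reactant end of the path, and at the saddle point the calculation finds N4-C6 at 1.57 Å at the transition state. On this second distance, the forecast of 1.98 Å for N4-C6 is 0.41 Å longer than the calculated value. The guess that the breaking bond would be longer than the forming one does not hold: N4-C6 is the shorter of the two. The stationary point carries a single imaginary frequency of 566i cm-1, and within that mode N4-N7 makes up 90% of the stretching of the two forming and breaking bonds in the imaginary mode.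

How far each bond has come is a question for the bond orders; the bond orders are of Wiberg's kind, in the IAO basis and the charges are IAO charges, at B3LYP-D3(BJ)/def2-SVP. The analysis shows a bond order of 0.61 for N4-N7 at the transition state and a bond order of 0.78 for N4-C6. Expressed as progress, N4-N7 has made 61% of its change in bond order, while N4-C6 has made 30% of its change in bond order. For the pair, the two forming and breaking bonds have made 46% of their change in bond order on average. As to where the saddle point lies along the path, the blind forecast that the transition state would be central holds: the transition state is central.

The energies remain, and their convention needs stating once: what follows is electronic energy at ωB97M-V/def2-TZVP on geometries from B3LYP-D3(BJ)/def2-SVP in the gas phase wherever nothing else is named, with each barrier counted from the minimum at the reactant end of the path. The two minima are separated by a reaction energy in electronic energy between the minima at the two ends of the path at ωB97M-V/def2-TZVP//B3LYP-D3(BJ)/def2-SVP in the gas phase that comes to 38.7 kcal/mol. The climb to the four-membered saddle point comes out as a barrier in electronic energy above the minimum at the reactant end of the path at ωB97M-V/def2-TZVP//B3LYP-D3(BJ)/def2-SVP in the gas phase that comes to 85.8 kcal/mol. The blind forecast of 48.0 kcal/mol for the barrier in electronic energy above the minimum at the reactant end of the path at ωB97M-V/def2-TZVP//B3LYP-D3(BJ)/def2-SVP in the gas phase lies 37.8 kcal/mol under the calculated value.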